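What sits on the reacting atoms? The reactant `[CH3:9][C:2](N)([NH2:5])[CH:1]=O` has one carbon, C2, that bears four groups: a methyl group, two amino groups and the aldehyde carbon C1. With labels for the nitrogen channels it reads `C[C:2](N)([CH:1]=O)[NH2:5]`, and for the carbon channel `N[C:2](N)([CH:1]=O)[CH3:9]`. Each neighbour of C2 other than C1 carries hydrogen.

Which bonds change at the fork? In all three channels C2-C1 breaks and C1 takes up a hydrogen, so that formaldehyde, `[CH2:1]=O`, is one product. In channels 2 and 3 the hydrogen is H5 of the amino nitrogen N5: N5-H5 breaks, C1-H5 forms, and C2-N5 rises to a double bond. Channel 2 has the product `[H]/[N:5]=[C:2](\C)N`, channel 3 has `[H]/[N:5]=[C:2](/C)N`. The two differ only in the side of the new double bond on which the remaining hydrogen of N5 is drawn. In channel 1 the hydrogen is H9 of the methyl carbon C9: C9-H9 breaks, C1-H9 forms, and C2-C9 rises to a double bond, giving `C=C(N)N`. In each channel the reacting atoms form a ring of four atoms at the transition state.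

What would one expect from the structures alone? The forecaster reasoned that the hydrogen moves toward a carbonyl carbon with hydride-like character and would leave positive character on C2 and on the atom that gives it up. It reasoned that a nitrogen lone pair could feed that positive character directly and should make its own hydrogen more willing to leave than a methyl hydrogen. The forecaster expected that both nitrogen channels would have smaller barriers than the carbon channel. Between the two nitrogen channels the forecaster expected a small difference, and it thought that the product-like arrangement of channel 3 would avoid a lone pair facing a lone pair. The forecaster judged that channel 3 would come lowest, channel 2 just above it and channel 1 highest.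

How are the energies counted? Throughout, barriers are counted from the reactant as the data set optimised it on its own; unless something else is named they are given in electronic energy, in the gas phase, at B3LYP-D3/TZVP. The energies are the RGD1 data set's own, at B3LYP-D3/TZVP; the set assigned each saddle point to its reaction with a trained classifier and reports no path followed from any of them at a DFT level; bond orders and charges are ours, at B3LYP-D3(BJ)/def2-SVP on the data set's geometries.

Now the three barriers. The blind forecast that the barriers would rise in the order channel 3, channel 2 and channel 1 does not hold: in rising order of the barrier in electronic energy at B3LYP-D3/TZVP in the gas phase (above the reactant as the data set optimised it on its own): channel 1, 74.1 kcal/mol; channel 3, 80.9 kcal/mol; channel 2, 83.2 kcal/mol.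

Which channel stands where, and by what gap? Among the three, channel 1 has the smallest barrier of the channels told here. For the gap to the carbon channel, the barrier in electronic energy at B3LYP-D3/TZVP in the gas phase (above the reactant as the data set optimised it on its own) of channel 3 lies 6.8 kcal/mol above that of channel 1. For the other nitrogen channel, the barrier in electronic energy at B3LYP-D3/TZVP in the gas phase (above the reactant as the data set optimised it on its own) of channel 2 lies 9.1 kcal/mol above that of channel 1.

What do the product sides say? The calculation places them in rising order of the reaction energy in electronic energy at B3LYP-D3/TZVP in the gas phase (between the molecules of the two sides, each as the data set optimised it on its own): channel 2, 11.1 kcal/mol, and channel 3, 11.1 kcal/mol, about the same; channel 1, 20.5 kcal/mol.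

How far have the bonds come at each saddle point? Here by bond order is meant the Wiberg bond order in the IAO basis, by charge the IAO charge, at B3LYP-D3(BJ)/def2-SVP on the data set's geometries. On the position of the saddle points, the transition state is central in all three channels. In channel 2, C1-H5 stands at 57% of its change in bond order at the transition state of channel 2, N5-H5 stands at 67% of its change in bond order, and C2-C1 stands at 38% of its change in bond order. On the carbon-carbon bond of that channel, at the transition state of channel 2, N5-H5 is further along than C2-C1. In channel 3, C1-H5 stands at 59% of its change in bond order at the transition state of channel 3, N5-H5 stands at 67% of its change in bond order, and C2-C1 stands at 35% of its change in bond order. There too, at the transition state of channel 3, C2-C1 is less advanced than N5-H5. In channel 1, C1-H9 stands at 64% of its change in bond order at the transition state of channel 1, C9-H9 stands at 72% of its change in bond order, and C2-C1 stands at 36% of its change in bond order. For its carbon-carbon bond, at the transition state of channel 1, C2-C1 is less advanced than C9-H9.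

Where does the charge sit on the atom that gives up the hydrogen? The computed charges are -0.36 e on N5 at the transition state of channel 2, -0.35 e on N5 at the transition state of channel 3 and -0.19 e on C9 at the transition state of channel 1.

And on the hydrogen itself? The three saddle points show 0.14 e on H5 at the transition state of channel 2, 0.16 e on H5 at the transition state of channel 3 and 0.12 e on H9 at the transition state of channel 1. Judged by net charge alone, the forecast of a hydride-like hydrogen and of positive character on the atom that gives it up does not hold, though the shifts from the reactant are not given here.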